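`O=[N+]([O-])c1ccc([CH2:11]/[CH:1]=[CH:4]\[CH:5]=[CH:3]/[CH:9]=[CH2:10])cc1>>O=[N+]([O-])c1ccc(/[CH:11]=[CH:1]/[CH:4]=[CH:5]\[CH:3]=[CH:9]/[CH3:10])cc1`

`C1CC([CH2:11]/[CH:1]=[CH:4]\[CH:5]=[CH:3]/[CH:9]=[CH2:10])C1>>C1CC(/[CH:11]=[CH:1]/[CH:4]=[CH:5]\[CH:3]=[CH:9]/[CH3:10])C1`

Each of the two reactions drawn here, read from left to right, is a [1,7]-sigmatropic hydrogen shift.

The single change between the two structures is the group on C11. In the 4-nitrophenyl member that group is a benzene ring with a nitro group at the ring position opposite its point of attachment; in the cyclobutyl member it is a saturated carbocycle. That saturated ring, as drawn, has four carbon atoms. Apart from this group, the two reactants are built alike: an open chain of seven carbon atoms runs C11, C1, C4, C5, C3, C9, C10, with double bonds at C1-C4, C5-C3 and C9-C10, and C10 is a terminal methylene carbon. C11 is a saturated carbon that bears H11, a second hydrogen and the varied group.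

In both reactions H11-C11 breaks and H11-C10 forms, which places H11 at the opposite end of the chain. Along the chain, C11-C1, C4-C5 and C3-C9 each rise to a double bond, and C1-C4, C5-C3 and C9-C10 each drop to a single bond. The varied group stands directly on C11, an atom whose bond to H11 breaks. Each product is an open-chain triene with a methyl group at C10, and C11, double-bonded to C1, still carries the varied group.

A barrier means, for both members, the height above the reactant at its lowest located minimum; the energies in both media rest on the geometries optimised in the gas phase; which barrier is the lower is said only for gaps over 1.0 kcal/mol; electronic energy and the level B3LYP-D3(BJ)/def2-SVP apply to every barrier here.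

In the gas phase the calculation gives 17.8 kcal/mol for the 4-nitrophenyl member and 20.7 kcal/mol for the cyclobutyl member: the 4-nitrophenyl member has the lower barrier, by 2.9 kcal/mol.

In a conductor-like polarizable continuum model of toluene, the 4-nitrophenyl member has a barrier of 18.1 kcal/mol and the cyclobutyl member one of 21.1 kcal/mol, a gap of 3.0 kcal/mol with the 4-nitrophenyl member as the lower.

With the change of medium the 4-nitrophenyl member's barrier moves by +0.3 kcal/mol and the cyclobutyl member's by +0.4 kcal/mol; with its sign, as the cyclobutyl member's barrier less the 4-nitrophenyl member's, the gap reads +2.9 kcal/mol and then +3.0 kcal/mol: a move of 0.1 kcal/mol.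

Over 164 counted pairs, made of 66 reactions of this class, the same change of medium moves a barrier by 0.3 kcal/mol in the median and a pair's gap by 0.1 kcal/mol, sizes without sign; eight of ten gaps move by 0.3 kcal/mol or less; the order that is called in the gas phase, in 102 pairs, stands in the conductor-like model of toluene in 98, is turned round in none and is too close to call in 4; this pair is among those counted.

Turning to a further pair of the class, take the gap in the gas phase as the estimate of the gap in the conductor-like model of toluene, usually to within 0.3 kcal/mol; against a gap's 0.1 kcal/mol, a barrier's own median move is 0.3 kcal/mol: twice as much or more; these numbers leave aside how near the continuum model comes to the truth.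

For this pair the gap's move is 0.1 kcal/mol: within the 0.3 kcal/mol that covers eight cases of ten; the order of the two holds, with the 4-nitrophenyl member the lower in the gas phase as in the conductor-like model of toluene.

How often such an estimate holds was counted on some computed cases of the class; for further cases it may hold less often.

On the same geometries the more reliable ωB97M-V/def2-TZVP gives gas-phase barriers of 24.9 kcal/mol for the 4-nitrophenyl member and 26.9 kcal/mol for the cyclobutyl member.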